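How far does the barrier of one reaction step differ from level to level when a single saddle point is taken to three levels of theory?

In `C[C:3]#[CH:5]`, C3 carries a methyl group and is joined by a triple bond to C5, which carries one hydrogen. In `C[N:4](C)[CH:8](C)[OH:7]`, C8 carries a methyl group, one hydrogen, the dimethylamino nitrogen N4 and the hydroxyl oxygen O7, and O7 carries H7. The reaction as drawn is `C[C:3]#[CH:5].C[N:4](C)[CH:8](C)[OH:7]>>C[CH:8]=[O:7].C[C:3](=[CH2:5])[N:4](C)C`.

The drawings show two bonds that form and two that break. O7-H7 breaks and H7-C5 forms, so H7 passes from oxygen to carbon. C8-N4 breaks and N4-C3 forms, so the dimethylamino group passes from C8 to C3. C8-O7 rises to a double bond, and C3-C5, triple on the left, is a double bond on the right. At the saddle point the reacting atoms form a ring of six atoms.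

That saddle point and the minima on both sides were optimised at B3LYP-D3(BJ)/def2-SVP in gas phase. The levels M06-2X/def2-TZVP and ωB97M-V/def2-TZVP enter as single points on those structures. What does each of these two levels do to the barrier? How high is the barrier at each level? And what becomes of the reaction energy?

Throughout, energies are given in electronic energy at B3LYP-D3(BJ)/def2-SVP in the gas phase, unless something else is named, and a barrier is counted from the separated molecules. Take the two single-point levels in turn: in electronic energy in the gas phase, the change from B3LYP-D3(BJ)/def2-SVP to M06-2X/def2-TZVP//B3LYP-D3(BJ)/def2-SVP raises the barrier, counted from the separated molecules, by 9.9 kcal/mol. Next, in electronic energy in the gas phase, the change from B3LYP-D3(BJ)/def2-SVP to ωB97M-V/def2-TZVP//B3LYP-D3(BJ)/def2-SVP raises the barrier, counted from the separated molecules, by 8.0 kcal/mol.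

As for the height of this saddle point, the barrier in electronic energy above the separated molecules in the gas phase, always with the saddle point and the minima on both sides as optimised at B3LYP-D3(BJ)/def2-SVP, comes to 48.3 kcal/mol at B3LYP-D3(BJ)/def2-SVP, 58.2 kcal/mol at M06-2X/def2-TZVP and 56.3 kcal/mol at ωB97M-V/def2-TZVP.

The step as a whole has a reaction energy in electronic energy between the separate, relaxed molecules of the two sides at B3LYP-D3(BJ)/def2-SVP in the gas phase that comes to -28.7 kcal/mol. Then comes a reaction energy in electronic energy between the separate, relaxed molecules of the two sides at M06-2X/def2-TZVP//B3LYP-D3(BJ)/def2-SVP in the gas phase that comes to -21.7 kcal/mol. Last comes a reaction energy in electronic energy between the separate, relaxed molecules of the two sides at ωB97M-V/def2-TZVP//B3LYP-D3(BJ)/def2-SVP in the gas phase that comes to -24.2 kcal/mol.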